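`CC[N+:7](=[CH2:9])[O-:8].COC(=O)C[C:3]#[CH:2]`

What happens to this reaction when the group on C3 is an oxazol-2-yl group in place of a (methoxycarbonyl)methyl group?

Start with the bonds, as they can be read off `CC[N+:7](=[CH2:9])[O-:8].COC(=O)C[C:3]#[CH:2]>>CC[N:7]1[CH2:9][C:3](CC(=O)OC)=[CH:2][O:8]1`: C9-C3 and O8-C2 have to be made. C9 is the methylene carbon on N7 and O8 is the oxygen on N7 in `[CH2:9]=[N+:7]([O-:8])CC`, while C3 and C2 are the two carbons of the triple bond in `[CH:2]#[C:3]CC(=O)OC`. As the new bonds form, C9-N7 drops to a single bond and C3-C2 goes from a triple bond to a double bond. The ring that closes holds five atoms: N7, C9, C3, C2 and O8.

The second reaction uses the same `C=[N+]([O-])CC`, now with `[CH:2]#[C:3]c1ncco1` as the alkyne, and it ends in `CC[N:7]1[CH2:9][C:3](c2ncco2)=[CH:2][O:8]1`. Only the group on C3 differs. In the (methoxycarbonyl)methyl member, a methylene carbon links C3 to the ester group. In the oxazol-2-yl member, a carbon of the oxazole ring is bonded directly to C3. C3 gains a bond in this reaction, and the change stands right on that reacting atom.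

That leaves some open questions. How high is the barrier in each member? Does the group on C3 pull C9-C3 and O8-C2 apart in their progress at the transition state? Where does each step end?

One convention comes in here: unless the sentence names something else, read every energy as electronic energy at ωB97M-V/def2-TZVP on geometries from B3LYP-D3(BJ)/def2-SVP in the gas phase and every barrier as measured from the separated molecules. For the barriers themselves, going from the (methoxycarbonyl)methyl member to the oxazol-2-yl member lowers the barrier in electronic energy above the separated molecules at ωB97M-V/def2-TZVP//B3LYP-D3(BJ)/def2-SVP in the gas phase by 3.4 kcal/mol, from 11.4 kcal/mol to 8.0 kcal/mol.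

Now for the transition state of each member, where the reacting atoms form a ring of five atoms. The bonds need a convention of their own: bond orders are Wiberg bond orders in the IAO basis, at B3LYP-D3(BJ)/def2-SVP. The bond to ask about at once is C9-C3, the new bond on the carbon that carries the group. Its partner is O8-C2, at the neighbouring carbon. How far has each come in the (methoxycarbonyl)methyl member? C9-C3 and O8-C2 are about equally far along at the transition state of the (methoxycarbonyl)methyl member. And in the oxazol-2-yl member? C9-C3 and O8-C2 are about equally far along at the transition state of the oxazol-2-yl member. Side by side, the two members are about the same in the mean share of their change in bond order that the two forming bonds have made, the share of its change in bond order that C9-C3 has made, the share of its change in bond order that O8-C2 has made and the synchronicity, all at the transition state. As for the place on the path, the transition state is early in both members.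

Next comes the end of the step, with the five-membered ring closed. Here, the reaction energy in electronic energy between the separate, relaxed molecules of the two sides at ωB97M-V/def2-TZVP//B3LYP-D3(BJ)/def2-SVP in the gas phase for the oxazol-2-yl member, -57.0 kcal/mol, is lower than that for the (methoxycarbonyl)methyl member, -52.0 kcal/mol.

The last question concerns the barrier from the method that supplied the geometries. For that one, the barrier in electronic energy above the separated molecules at B3LYP-D3(BJ)/def2-SVP in the gas phase for the oxazol-2-yl member, 3.3 kcal/mol, is lower than that for the (methoxycarbonyl)methyl member, 5.9 kcal/mol.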